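The bonds to be made and broken carry their atom labels in the reaction as drawn: `C[C@@H:4]1[CH:1]=[C:9](c2ccoc2)[CH2:8][C:7](=O)[O:5]1>>C/[CH:4]=[CH:1]/[C:9](c1ccoc1)=[CH2:8].O=[C:7]=[O:5]`. The step drawn here, read from left to right, is a retro-hetero-Diels-Alder loss of carbon dioxide from a 3,6-dihydro-2-pyranone to a diene. The reactant is a six-membered cyclic ester whose ring runs from O5 through C7, C8, C9, C1 and C4 back to O5. C7 is the carbonyl carbon: it bears an unlabelled oxygen by a double bond and is joined to the ring oxygen O5 by a single bond. C8 is a methylene carbon lying between C7 and C9. C9 is doubly bonded to C1 and carries a furan ring, attached through the furan carbon beta to the furan oxygen. C1 bears one hydrogen. C4 bears one hydrogen and a methyl group, holds O5 by a single bond, and is the one stereocentre of the molecule. Two bonds break, both of them in the ring: C8-C7 and C4-O5. Four other bonds keep their atoms and change their order. C8-C9 rises to a double bond, C1-C4 rises to a double bond, and O5-C7 rises to a double bond, while C9-C1 drops to a single bond. The ring thus splits into two molecules. One is carbon dioxide, in which C7 holds two double bonds to oxygen. The other is an open chain with two double bonds, C1-C4 and C8-C9, joined through the single bond C9-C1. Its C1-C4 double bond is drawn trans, with the methyl group and C9 on opposite sides; C8 is now a terminal methylene, C4 has ceased to be a stereocentre, and the furan ring stays on C9. Counted from the reactant at its lowest located minimum; in this class one molecule passes through the saddle point; all at B3LYP-D3(BJ)/def2-SVP in the gas phase, the geometries and harmonic frequencies too. Added here is the change in zero-point energy, the energy that a molecule's vibrations keep even at absolute zero. 32.7 kcal/mol in electronic energy, 30.3 kcal/mol with zero-point energy: a correction of -2.4 kcal/mol. Four in five of 491 counted reactions of the class show a correction from -2.8 kcal/mol to -2.1 kcal/mol, median -2.5 kcal/mol. Taking 2.5 kcal/mol off the electronic barrier of each of these reactions gave the one with zero-point energy to within 0.4 kcal/mol in at least four cases in five: the margin to keep. Here: 32.7 kcal/mol less 2.5 kcal/mol leaves 30.2 kcal/mol, against 30.3 kcal/mol computed: 0.1 kcal/mol apart, inside the margin.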